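Dimethylketene, `C[C:4](C)=[C:8]=O`, carries two methyl groups on C4 and a carbonyl oxygen on C8. Its partner in the isopropoxy member is `CC(C)OC[C:5]#[CH:7]`: C7 bears a hydrogen, and C5 bears a methylene that carries the isopropoxy group. In the fluoro member, `FC[C:5]#[CH:7]`, that methylene carries a fluorine atom instead, and nothing else differs. Neither group stands on an atom that gains a bond; each stands one carbon away from C5.

The isopropoxy reaction as drawn is `C[C:4](C)=[C:8]=O.CC(C)OC[C:5]#[CH:7]>>CC(C)OC[C:5]1=[CH:7][C:8](=O)[C:4]1(C)C`, and the fluoro reaction is `C[C:4](C)=[C:8]=O.FC[C:5]#[CH:7]>>C[C:4]1(C)[C:8](=O)[CH:7]=[C:5]1CF`. C4-C5 and C8-C7 form, C4-C8 drops to a single bond, and C5-C7 drops from a triple to a double bond. Each product holds a four-membered ring.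

What should the change of group do to the barrier? The forecaster thought that drawing electrons out of the alkyne would raise the barrier. It reasoned that fluorine would withdraw electrons more strongly than the isopropoxy oxygen. The forecaster expected the isopropoxy group to offer a stabilising contact with the methyl groups on C4. The forecaster concluded that the isopropoxy member should have the lower barrier. It expected the methylene to insulate the reacting atoms and keep the gap small.

What follows is electronic energy at ωB97M-V/def2-TZVP on geometries from B3LYP-D3(BJ)/def2-SVP in the gas phase wherever nothing else is named, with each barrier counted from the separated molecules. On the order of the two members, the blind forecast that the isopropoxy member would have the lower barrier holds: the barrier in electronic energy above the separated molecules at ωB97M-V/def2-TZVP//B3LYP-D3(BJ)/def2-SVP in the gas phase for the isopropoxy member, 25.3 kcal/mol, is lower than that for the fluoro member, 28.3 kcal/mol. For the size of the gap, the blind forecast of 1.5 kcal/mol for the gap by which the isopropoxy member would lie below the other, both barriers taken in electronic energy above the separated molecules at ωB97M-V/def2-TZVP//B3LYP-D3(BJ)/def2-SVP in the gas phase, came out 1.5 kcal/mol too small, which counts as a hit. In the calculation, the barrier in electronic energy above the separated molecules at ωB97M-V/def2-TZVP//B3LYP-D3(BJ)/def2-SVP in the gas phase of the isopropoxy member lies 3.0 kcal/mol below that of the fluoro member. Beside this stands a second pair of barriers: the barrier in electronic energy above the separated molecules at B3LYP-D3(BJ)/def2-SVP in the gas phase for the isopropoxy member, 18.1 kcal/mol, is lower than that for the fluoro member, 20.2 kcal/mol.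

Where does each reaction end? The reaction energy in electronic energy between the separate, relaxed molecules of the two sides at ωB97M-V/def2-TZVP//B3LYP-D3(BJ)/def2-SVP in the gas phase for the fluoro member, -46.5 kcal/mol, and that for the isopropoxy member, -46.2 kcal/mol, are about the same.

What does each transition state look like? The bond orders are of Wiberg's kind, in the IAO basis, at B3LYP-D3(BJ)/def2-SVP. The two members are about the same in the C8-C7 distance, the share of its change in bond order that C4-C5 has made and the share of its change in bond order that C8-C7 has made, all at the transition state. The transition state is early in both members. Within the isopropoxy member, C4-C5 at the transition state of the isopropoxy member, 2.82 Å, is longer than C8-C7, 1.75 Å, and at the transition state of the isopropoxy member, C4-C5 is less advanced than C8-C7. Within the fluoro member, C8-C7 at the transition state of the fluoro member, 1.73 Å, is shorter than C4-C5, 2.88 Å, and at the transition state of the fluoro member, C8-C7 is further along than C4-C5.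

The changed group stands one carbon from C5, and the bond that C5 forms is C4-C5. Set side by side, C4-C5 at the transition state of the isopropoxy member, 2.82 Å, is shorter than that bond at the transition state of the fluoro member, 2.88 Å.

Does the C4-C5 distance at the transition state go along with the barrier in this pair?

In this pair the lower barrier in electronic energy above the separated molecules at ωB97M-V/def2-TZVP//B3LYP-D3(BJ)/def2-SVP in the gas phase goes with the shorter C4-C5 distance at the transition state.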